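`C[N:2]=[N+:1]=[N-:3].NC(=O)[CH:5]=[CH2:6]>>C[N:2]1[N:1]=[N:3][C@H:5](C(N)=O)[CH2:6]1`

`C[Si](C)(C)[N:2]=[N+:1]=[N-:3].NC(=O)[CH:5]=[CH2:6]>>C[Si](C)(C)[N:2]1[N:1]=[N:3][C@@H:5](C(N)=O)[CH2:6]1`

The pair shown is made of two reactions of a single class: from left to right as drawn, a 1,3-dipolar cycloaddition of an azide to an alkene each time.

The alkene on the left-hand side is the same in both reactions: C5 carries the carboxamide group, and C6 is the terminal methylene carbon of the double bond to C5. The other molecule on the left is an azide, a chain of three nitrogen atoms in which N1 stands at the centre with a formal positive charge, N3 is the end atom with a formal negative charge, and N2 is the end atom that carries the group. In the methyl member this molecule is `C[N:2]=[N+:1]=[N-:3]`, in the trimethylsilyl member `C[Si](C)(C)[N:2]=[N+:1]=[N-:3]`. Each right-hand side is one uncharged molecule, `C[N:2]1[N:1]=[N:3][C@H:5](C(N)=O)[CH2:6]1` for the methyl member and `C[Si](C)(C)[N:2]1[N:1]=[N:3][C@@H:5](C(N)=O)[CH2:6]1` for the trimethylsilyl member, with a ring of five atoms: N2, N1, N3, C5 and C6. Two bonds are new there: N2-C6 forms, and N3-C5 forms. N2-N1 drops to a single bond, C6-C5 drops to a single bond, and the formal charges on N1 and N3 are gone. The one group that is changed is the substituent on N2: a methyl group in the methyl member, a trimethylsilyl group in the trimethylsilyl member. On both sides it sits on an atom whose bonds change: bonded to N2 of the azide on the left, to ring atom N2 on the right.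

A difference of 1.0 kcal/mol or less is too close to call; above that, the lower reaction energy is the more negative or less positive one; the four numbers rest on the structures optimised at B3LYP-D3(BJ)/def2-SVP; neither the kind of energy nor the medium changes: each number is an electronic reaction energy in the gas phase; one definition serves both members: right-hand side less left-hand side, taken between the separate, relaxed molecules of the two sides. The methyl member has a reaction energy of -31.9 kcal/mol at B3LYP-D3(BJ)/def2-SVP, the trimethylsilyl member one of -24.2 kcal/mol; the methyl member's reaction energy is the lower of the two, by 7.7 kcal/mol. The methyl member's reaction energy at B3LYP-D3(BJ)/def2-TZVP amounts to -24.7 kcal/mol, the trimethylsilyl member's to -17.0 kcal/mol; the methyl member's reaction energy is the lower of the two, by 7.7 kcal/mol. The difference, the trimethylsilyl member's reaction energy less the methyl member's, is what a formal exchange would cost or give: the trimethylsilyl member's reaction forwards together with the methyl member's backwards. The step from B3LYP-D3(BJ)/def2-SVP to B3LYP-D3(BJ)/def2-TZVP changes the reaction energy of the methyl member by +7.2 kcal/mol and that of the trimethylsilyl member by +7.2 kcal/mol; the difference is +7.7 kcal/mol both times: unchanged to the tenth. From 505 reactions of this class 490 pairs were formed and counted: a reaction energy shifts by 6.8 kcal/mol in the median, a difference by 0.4 kcal/mol (sizes only); eight in ten differences change by 0.9 kcal/mol at most; ranking is possible at B3LYP-D3(BJ)/def2-SVP for 350 pairs: at B3LYP-D3(BJ)/def2-TZVP the ranking comes out the same in 299, opposite in 1, too close to call in 50; that count includes this pair. Looking ahead to the next pair of this class, carry the difference at B3LYP-D3(BJ)/def2-SVP over unchanged; eight times out of ten the difference at B3LYP-D3(BJ)/def2-TZVP lies within 0.9 kcal/mol of that; the lower member stays the lower in 299 of 350 pairs that can be ranked; for a single reaction energy the median shift is 6.8 kcal/mol, two times the difference's 0.4 kcal/mol or more; the 0.9 kcal/mol reflects how the differences scatter, not how accurate either level is. In this pair the difference is the same to the tenth at both settings, within the rule's 0.9 kcal/mol; and the methyl member keeps the lower reaction energy from B3LYP-D3(BJ)/def2-SVP to B3LYP-D3(BJ)/def2-TZVP.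

How often such an estimate holds was counted on some computed cases of the class; for further cases it may hold less often.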